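On seeing the structures, the forecaster thought of a square exchange in which a sigma bond and a pi bond would be traded for two new sigma bonds. What do the drawings themselves say? The reactants are propene, `C[CH:3]=[CH2:4]`, and its partner `[H]/N=[CH:1]/[NH:6]N`. The product is a single molecule, `[H]/N=[CH:1]\[CH:3](C)[CH2:4][NH:6]N`. Set side by side, the drawings show that C3-C1 forms, C4-N6 forms and N6-C1 breaks. The imine group on C1 is drawn on both sides. The four reacting atoms make a ring of four at the saddle point.

How high would such a step stand? The forecaster reasoned that the orbitals of a four-membered arrangement could not overlap well. It thought that the breaking bond would have to be stretched a good deal before the new bonds could compensate. The forecaster judged that the groups present should not help much. It reasoned that the polarity of the two partners would suit the regiochemistry (probably a mistake, as polarity would pair the electrophilic C1 with propene's more nucleophilic end, C4), but that conjugation of the nitrogens with the imine through C1 would be lost with the departure of N6. That loss was expected to add to the cost, so a barrier above those of ordinary cycloadditions was expected.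

What would the saddle point look like? The forecaster pictured the breaking bond as considerably stretched though not severed. The forming carbon-carbon bond should, in the forecaster's view, still be long. The forecaster assumed that the exchange of bonds would be roughly balanced in energy, so it expected a central transition state.

What has to be known before anything else is the geometry. The calculation gives a saddle point with C3-C1 at 2.00 Å and C4-N6 at 1.85 Å and N6-C1 at 1.57 Å at the transition state. A length alone says nothing on how much bonding is present, and for that a definition is needed: charges are IAO charges and bond orders are Wiberg bond orders in the IAO basis, at B3LYP-D3(BJ)/def2-SVP on the data set's geometries. The two new bonds come out with a C3-C1 bond order of 0.45 at the transition state and a C4-N6 bond order of 0.54. The bond that breaks shows an N6-C1 bond order of 0.81, and the alkene bond shows a C3-C4 bond order of 1.26. What share of its change does each bond show? For the new bonds, C3-C1 stands at 45% of its change in bond order, and C4-N6 stands at 53% of its change in bond order. For the other one, N6-C1 stands at 33% of its change in bond order. As an average, the three forming and breaking bonds have made 44% of their change in bond order on average. Where does the charge sit in the ring? The calculation puts C1 with a charge of 0.10 e and N6 with a charge of -0.17 e, beside C4 with a charge of -0.13 e and C3 with a charge of -0.26 e.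

Now the energies, and a sceptic asks about their convention before reading any of them: barriers are counted from the separate reactants, each as the data set optimised it on its own; unless something else is named they are given in electronic energy, in the gas phase, at B3LYP-D3/TZVP. The saddle point and the energies, at B3LYP-D3/TZVP, come from the RGD1 data set, which assigned the saddle point to this reaction with a trained classifier and reports no path followed from it at a DFT level; ours, on the data set's geometries, are the bond orders and charges, at B3LYP-D3(BJ)/def2-SVP. With that said, the calculation gives a barrier of 60.0 kcal/mol in electronic energy at B3LYP-D3/TZVP in the gas phase (above the separate reactants, each as the data set optimised it on its own). What lies on the product side? The calculation gives a -10.2 kcal/mol reaction energy in electronic energy at B3LYP-D3/TZVP in the gas phase (between the molecules of the two sides, each as the data set optimised it on its own). At this level the calculation puts the reaction further downhill than the forecaster's guess of a rough balance. For the way back it gives a reverse barrier in electronic energy at B3LYP-D3/TZVP in the gas phase (above the product as the data set optimised it on its own) that comes to 70.2 kcal/mol.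

There remain the verdicts, item by item. On the barrier: the blind forecast of 50.0 kcal/mol for the barrier in electronic energy at B3LYP-D3/TZVP in the gas phase (above the separate reactants, each as the data set optimised it on its own) lies 10.0 kcal/mol under the calculated value. On the carbon-carbon distance: the blind forecast of 2.15 Å for C3-C1 at the transition state is 0.15 Å longer than the calculated value and counts as a hit. On the bond that breaks: the forecast of 1.95 Å for N6-C1 is 0.38 Å longer than the calculated value. On the position of the saddle point: the blind forecast that the transition state would be central holds: this is a central transition state.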